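Let's begin with the drawing, before any energy comes up. Here is the nitrile ylide, `CC[C:6]#[N+:1][CH2-:7]`: C6 carries an ethyl group, and C7 carries two hydrogens. N1 is bonded to both of them, with a formal positive charge on N1 and a formal negative charge on C7. Here is the alkyne, `O=[N+]([O-])c1ccc([C:9]#[CH:4])cc1`: C9 carries the aryl ring with its para nitro group, and C4 carries one hydrogen. Each molecule therefore brings one end with a substituent on it and one end without.

What can you do with four such ends? You can join them in two ways, and either way two bonds form and a five-membered ring closes. On the path called substituted carbon at substituted carbon, `CC[C:6]#[N+:1][CH2-:7].O=[N+]([O-])c1ccc([C:9]#[CH:4])cc1>>CC[C:6]1=[N:1][CH2:7][CH:4]=[C:9]1c1ccc([N+](=O)[O-])cc1`, C6-C9 forms and C7-C4 forms, and you arrive at `CCC1=NCC=C1c1ccc([N+](=O)[O-])cc1`, with the ethyl group and the aryl ring on neighbouring ring atoms. On the path called substituted carbon at unsubstituted carbon, `CC[C:6]#[N+:1][CH2-:7].O=[N+]([O-])c1ccc([C:9]#[CH:4])cc1>>CC[C:6]1=[N:1][CH2:7][C:9](c2ccc([N+](=O)[O-])cc2)=[CH:4]1`, C6-C4 forms and C7-C9 forms, and you arrive at `CC[C:6]1=[N:1][CH2:7][C:9](c2ccc([N+](=O)[O-])cc2)=[CH:4]1`, where C4 lies between the carbon with the ethyl group and the carbon with the aryl ring. The two products are isomers.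

Which of the two would you bet on from the structures alone? The forecaster reasoned that the filled orbital of the ylide would meet the empty orbital of the alkyne. It reasoned that the nitro group would make the alkyne electron-poor. The forecaster judged that the filled orbital should have its larger coefficient on C6, and that the empty orbital should have its larger coefficient on C4. Matching large with large would then pair C6 with C4 and C7 with C9. The forecaster argued that the ethyl and aryl groups would get in each other's way in a direct C6-C9 bond. The forecaster expected that the substituted carbon at unsubstituted carbon path would have the lower barrier.

Here the level is ωB97M-V/def2-TZVP//B3LYP-D3(BJ)/def2-SVP in the gas phase, energies are told in electronic energy and a barrier is measured from the separated molecules, save where something else is named. The blind forecast that the substituted carbon at unsubstituted carbon path would have the lower barrier does not hold: the barrier in electronic energy above the separated molecules at ωB97M-V/def2-TZVP//B3LYP-D3(BJ)/def2-SVP in the gas phase on the substituted carbon at substituted carbon path, 4.8 kcal/mol, and that on the substituted carbon at unsubstituted carbon path, 5.5 kcal/mol, are about the same.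

How far apart do the two barriers lie? In the calculation, the barrier in electronic energy above the separated molecules at ωB97M-V/def2-TZVP//B3LYP-D3(BJ)/def2-SVP in the gas phase of the substituted carbon at unsubstituted carbon path and that of the substituted carbon at substituted carbon path lie 0.7 kcal/mol apart, which counts as about the same. Can you call one of them from these barriers? The substituted carbon at substituted carbon path and the substituted carbon at unsubstituted carbon path lie too close to name a winner.

What do the two saddle points look like? In both structures C6 is the carbon with the ethyl group and C9 the carbon with the aryl ring. Take the ring-closing distances one path at a time. C6-C9 at the transition state of the substituted carbon at substituted carbon path, 2.57 Å, is longer than C7-C4, 2.43 Å. On the other path, C6-C4 at the transition state of the substituted carbon at unsubstituted carbon path, 2.32 Å, is shorter than C7-C9, 2.80 Å.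

You will want one convention for what comes next: bond orders are Wiberg bond orders in the IAO basis, at B3LYP-D3(BJ)/def2-SVP. How far have the forming bonds come at these two saddle points? The two paths are about the same in the mean share of their change in bond order that the two forming bonds have made and the synchronicity, all at the transition state. And where on the path does each saddle point stand? The transition state is early in both paths.

Now turn to the two rings themselves. Computed for the two products, the reaction energy in electronic energy between the separate, relaxed molecules of the two sides at ωB97M-V/def2-TZVP//B3LYP-D3(BJ)/def2-SVP in the gas phase on the substituted carbon at unsubstituted carbon path, -97.9 kcal/mol, is lower than that on the substituted carbon at substituted carbon path, -96.5 kcal/mol. Last comes the level on which the geometries were optimised, where the barrier in electronic energy above the separated molecules at B3LYP-D3(BJ)/def2-SVP in the gas phase on the substituted carbon at substituted carbon path, 0.9 kcal/mol, and that on the substituted carbon at unsubstituted carbon path, 0.8 kcal/mol, are about the same.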